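Question: what does "the barrier" mean for the cycloaddition `FC(F)(F)[C:2]#[N+:5][O-:3].CO/[CH:1]=[CH:7]/C#N>>CO[C@@H:1]1[O:3][N:5]=[C:2](C(F)(F)F)[C@H:7]1C#N`, and how high does it come out under each convention?

Start with the groups on the reacting atoms. In `FC(F)(F)[C:2]#[N+:5][O-:3]` the trifluoromethyl group sits on C2, which is joined through N5 to the terminal O3. In `CO/[CH:1]=[CH:7]/C#N` the methoxy group sits on C1 and the cyano group on C7. The new bonds C2-C7 and O3-C1 form, so a ring of five atoms closes, as drawn in `CO[C@@H:1]1[O:3][N:5]=[C:2](C(F)(F)F)[C@H:7]1C#N`.

The forecaster reasoned that the trifluoromethyl group should make the dipole a reactive partner. It reasoned that this and the polarised alkene should bring the barrier somewhat below that of an unactivated case. The forecaster thought that bending the linear dipole and pyramidalising both alkene carbons would still cost energy. For the reaction energy, the forecaster argued that trading two pi bonds for two sigma bonds should release much energy, and that the conjugation lost by the methoxy and cyano groups would take a small part of it back.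

Convention for what comes next: energies are given in electronic energy at ωB97M-V/def2-TZVP//B3LYP-D3(BJ)/def2-SVP in the gas phase, unless something else is named, and a barrier is counted from the separated molecules. The saddle point then lies at a barrier in electronic energy above the separated molecules at ωB97M-V/def2-TZVP//B3LYP-D3(BJ)/def2-SVP in the gas phase that comes to 12.5 kcal/mol. On the height of this climb, the blind forecast of 11.0 kcal/mol for the barrier in electronic energy above the separated molecules at ωB97M-V/def2-TZVP//B3LYP-D3(BJ)/def2-SVP in the gas phase was 1.5 kcal/mol too low, which counts as a hit. The product side closes with a -50.3 kcal/mol reaction energy in electronic energy between the separate, relaxed molecules of the two sides at ωB97M-V/def2-TZVP//B3LYP-D3(BJ)/def2-SVP in the gas phase. The blind forecast of -45.0 kcal/mol for the reaction energy in electronic energy between the separate, relaxed molecules of the two sides at ωB97M-V/def2-TZVP//B3LYP-D3(BJ)/def2-SVP in the gas phase was 5.3 kcal/mol too high.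

Now the kind of energy. With the vibrational ground level included, going from electronic energy to electronic energy with zero-point energy at B3LYP-D3(BJ)/def2-SVP in the gas phase moves the barrier, counted from the separated molecules, by 0.2 kcal/mol, which counts as about the same. One step on, going from electronic energy to enthalpy at B3LYP-D3(BJ)/def2-SVP in the gas phase moves the barrier, counted from the separated molecules, by 0.1 kcal/mol, which counts as about the same. The free energy of activation is the difference in free energy between the transition state and the chosen starting point, that is, the enthalpy difference together with the entropy term at the given temperature and standard state. For this step, going from electronic energy to free energy (harmonic, 1 atm) at B3LYP-D3(BJ)/def2-SVP in the gas phase raises the barrier, counted from the separated molecules, by 13.2 kcal/mol. With the low modes treated separately the calculation arrives at a barrier in free energy (low modes after Grimme, 1 atm) above the separated molecules at ωB97M-V/def2-TZVP//B3LYP-D3(BJ)/def2-SVP in the gas phase that comes to 25.7 kcal/mol. Changing the standard state leads to a barrier in free energy (low modes after Grimme, 1 M) above the separated molecules at ωB97M-V/def2-TZVP//B3LYP-D3(BJ)/def2-SVP in the gas phase that comes to 23.8 kcal/mol.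

Finally the starting point of the count. The two partners can first form a complex, and the same saddle point then stands at a barrier in electronic energy above the complex of the two partners at ωB97M-V/def2-TZVP//B3LYP-D3(BJ)/def2-SVP in the gas phase that comes to 16.2 kcal/mol. In free energy, this second zero yields a barrier in free energy (low modes after Grimme, 1 atm) above the complex of the two partners at ωB97M-V/def2-TZVP//B3LYP-D3(BJ)/def2-SVP in the gas phase that comes to 17.7 kcal/mol. At the level of the geometry, counted from the complex of the two partners the barrier in electronic energy at B3LYP-D3(BJ)/def2-SVP in the gas phase is 5.2 kcal/mol higher than counted from the separated molecules. One caution: in a basis of this size each partner borrows the other's basis functions once the two are close, which lowers the complex and the transition state by a few kcal/mol against the separated molecules (basis-set superposition).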